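Start with what the forecaster could see, and what was hidden. It had the two drawn structures, the list of bonds that change, the method and the medium. It had no energy, no distance and no bond order from the calculation. You are in the same position for the next few minutes, so look at the drawings with me.

The reactant is `C/[C:4](O)=[C:5](\C)[C:1](=O)[CH2:6]N` and the product is `C[C@@:4](O)([C:5](C)=[C:1]=O)[CH2:6]N`. What has to happen? The aminomethyl carbon C6 sits on the carbonyl carbon C1. C6-C1 breaks, and C6-C4 forms at the enol carbon. C5 lies between C1 and C4. C4-C5 drops to a single bond, and C1-C5 rises to a double bond, which leaves C1 as the middle carbon of a ketene. C4 ends up carrying four different groups: hydroxyl, methyl, the aminomethyl group and the ketene arm. The reacting atoms C6, C1, C5 and C4 make a ring of four atoms at the saddle point.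

How did the forecast go on from there? The forecaster reasoned that C6 would have to bridge C1 and C4 at once. It thought this bridging would be awkward for the orbitals of a saturated carbon, and it argued that the aminomethyl group would offer no empty orbital to help. The forecaster judged that the conjugation of enol and ketone would be given up on the way, and that the ketene product should be the less stable side. From both points it expected a very costly crossing. The forecaster concluded that the transition state should look like the product, which is to say late. It expected two stretched partial bonds, with the forming one the shorter of the two, because it pictured the skeleton as already close to the ketene.

Now the calculation, beginning with geometry. In the optimised saddle point you find a C6-C4 distance of 2.38 Å at the transition state. The forecast of 2.05 Å for C6-C4 came out 0.33 Å too short. The other partial bond starts from a C6-C1 distance of 1.54 Å at the reactant end of the path, and the saddle point has a C6-C1 distance of 2.06 Å at the transition state. On this second distance, the forecast of 2.15 Å for C6-C1 came out 0.09 Å too long, which counts as a hit.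

How far have the bonds come? A word on definitions before that: charges are IAO charges and bond orders are Wiberg bond orders in the IAO basis, at B3LYP-D3(BJ)/def2-SVP. Counted this way, C6-C4 has covered 24% of the way to its product bond order at the transition state, and C6-C1 has covered 53% of the way to its product bond order. You can also ask for the pair as a whole: on average the two forming and breaking bonds stand at 39% of their change in bond order. As to where the saddle point lies on the path, the blind forecast that the transition state would be late does not hold: the transition state is early.

What does the crossing cost? The convention comes before the number: barriers are counted from the minimum at the reactant end of the path; unless something else is named they are given in electronic energy, in the gas phase, at M06-2X/def2-TZVP//B3LYP-D3(BJ)/def2-SVP. The computed path leads over a barrier in electronic energy above the minimum at the reactant end of the path at M06-2X/def2-TZVP//B3LYP-D3(BJ)/def2-SVP in the gas phase that comes to 80.1 kcal/mol. The blind forecast of 54.0 kcal/mol for the barrier in electronic energy above the minimum at the reactant end of the path at M06-2X/def2-TZVP//B3LYP-D3(BJ)/def2-SVP in the gas phase came out 26.1 kcal/mol too low.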